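`CC(C)[C+]([CH:3]=[CH2:9])[CH:1]=[CH2:2]>>CC(C)C1=[CH:1][CH2:2][CH2:9][CH+:3]1`

`CC(C)(C)[C+]([CH:3]=[CH2:9])[CH:1]=[CH2:2]>>CC(C)(C)C1=[CH:1][CH2:2][CH2:9][CH+:3]1`

As drawn, from left to right, either reaction is a 4 pi electrocyclic ring closure of a pentadienyl cation.

In the isopropyl member and the tert-butyl member alike, the reactant is a cation whose unlabelled central carbon bears the formal positive charge and carries two vinyl arms, one made of C1 and C2, the other of C3 and C9. The C9-C2 bond forms between the two terminal methylene carbons, and no bond breaks. In the same step, C1-C2 and C9-C3 each drop to a single bond. The one group that differs is the alkyl substituent on the central carbon: an isopropyl group in the isopropyl member, a tert-butyl group in the tert-butyl member. This carbon is bonded to C1 and C3, so the group stands next to those two atoms, and neither on an atom of the new bond nor next to one. Each product is a five-membered carbocycle that keeps the alkyl group on a ring carbon. In each product that carbon is double-bonded to C1, C2 and C9 are methylene carbons, and C3 carries the formal positive charge.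

The two barriers have the same kind of zero: the reactant at its lowest located minimum; at 1.0 kcal/mol or less a gap counts as too close to call; the energies in both media rest on the geometries optimised in the gas phase; the barriers are given in electronic energy, all of them at B3LYP-D3(BJ)/def2-SVP.

In the gas phase the calculation gives 9.0 kcal/mol for the isopropyl member and 7.8 kcal/mol for the tert-butyl member: the tert-butyl member has the lower barrier, by 1.2 kcal/mol.

For the isopropyl member the barrier in a conductor-like polarizable continuum model of acetonitrile is 7.1 kcal/mol, for the tert-butyl member it is 5.7 kcal/mol; the gap is 1.4 kcal/mol, and the lower barrier is the tert-butyl member's.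

Between the gas phase and the conductor-like model of acetonitrile the two barriers move by -1.9 kcal/mol (the isopropyl member) and -2.1 kcal/mol (the tert-butyl member): the gap (the tert-butyl member's barrier less the isopropyl member's) goes from -1.2 kcal/mol to -1.4 kcal/mol and so moves by 0.2 kcal/mol.

Over 44 counted pairs, made of 31 reactions of this class, by size, the median move is 2.4 kcal/mol for a barrier and 1.4 kcal/mol for a gap, and eight gaps of ten move by 2.2 kcal/mol or less; counted over the 39 pairs whose gap is called in the gas phase: the same order in the conductor-like model of acetonitrile in 34, the other order in none, too close to call in 5; the count takes in this pair too.

Should a further pair of this class come up, the gap in the gas phase stands for the gap in the conductor-like model of acetonitrile, give or take 2.2 kcal/mol in eight cases of ten; the barriers themselves move somewhat further: 2.4 kcal/mol in the median against 1.4 kcal/mol, less than twice as far; these numbers leave aside how near the continuum model comes to the truth.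

The gap of this pair moves by 0.2 kcal/mol, which lies within the 2.2 kcal/mol that covers eight cases of ten; the tert-butyl member has the lower barrier in the gas phase and in the conductor-like model of acetonitrile alike: the order holds.

How often such an estimate holds was counted on some computed cases of the class; for further cases it may hold less often.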